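Start from the drawing. The three-atom partner `[N-:8]=[N+:1]=[O:3]` is a chain with N8 at one end, O3 at the other, and N1 in the middle carrying the formal positive charge. The alkene partner `CC(=O)O[CH:4]=[C:5](C)C` has an acetoxy group and one hydrogen on C4, and two methyl groups on C5. O3-C5 forms and N8-C4 forms, which gives the product `CC(=O)O[C@@H:4]1[N:8]=[N:1][O:3][C:5]1(C)C`. At the saddle point the reacting atoms form a ring of five atoms.

Now what one would expect with no computer at hand. The forecaster reasoned that the three-atom partner is a reluctant one, that its delocalisation and its strong nitrogen-nitrogen multiple bond would make bending it costly. It reasoned that the acetoxy oxygen and the two methyl groups would feed electron density into the double bond, and that this help should stay limited. For the reaction energy the forecaster argued that trading two pi bonds for two sigma bonds should pay. It thought that giving up the delocalisation of the three-atom partner would limit the gain.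

Convention for these notes: unless something else is named, an energy here is an electronic energy at ωB97M-V/def2-TZVP on geometries from B3LYP-D3(BJ)/def2-SVP in the gas phase, and a barrier is counted from the separated molecules. For the climb to the saddle point the calculation gives a barrier of 30.0 kcal/mol in electronic energy above the separated molecules at ωB97M-V/def2-TZVP//B3LYP-D3(BJ)/def2-SVP in the gas phase. On the height of that climb, the blind forecast of 25.0 kcal/mol for the barrier in electronic energy above the separated molecules at ωB97M-V/def2-TZVP//B3LYP-D3(BJ)/def2-SVP in the gas phase was 5.0 kcal/mol too low. The step as a whole comes out with a -14.2 kcal/mol reaction energy in electronic energy between the separate, relaxed molecules of the two sides at ωB97M-V/def2-TZVP//B3LYP-D3(BJ)/def2-SVP in the gas phase. The blind forecast of -20.0 kcal/mol for the reaction energy in electronic energy between the separate, relaxed molecules of the two sides at ωB97M-V/def2-TZVP//B3LYP-D3(BJ)/def2-SVP in the gas phase was 5.8 kcal/mol too low.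

Same saddle point, other kinds of energy. Zero-point energy is the vibrational energy that a molecule keeps even in its lowest vibrational state. Adding it, going from electronic energy to electronic energy with zero-point energy at B3LYP-D3(BJ)/def2-SVP in the gas phase moves the barrier, counted from the separated molecules, by 0.7 kcal/mol, which counts as about the same. Next, going from electronic energy to enthalpy at B3LYP-D3(BJ)/def2-SVP in the gas phase moves the barrier, counted from the separated molecules, by 0.1 kcal/mol, which counts as about the same. The free energy is another matter: going from electronic energy to free energy (harmonic, 1 atm) at B3LYP-D3(BJ)/def2-SVP in the gas phase raises the barrier, counted from the separated molecules, by 11.7 kcal/mol. With the low modes treated after Grimme, going from electronic energy to free energy (low modes after Grimme, 1 atm) at B3LYP-D3(BJ)/def2-SVP in the gas phase raises the barrier, counted from the separated molecules, by 12.1 kcal/mol. Changing the standard state as well, going from electronic energy to free energy (low modes after Grimme, 1 M) at B3LYP-D3(BJ)/def2-SVP in the gas phase raises the barrier, counted from the separated molecules, by 10.2 kcal/mol.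

Then the level, on unchanged geometries: keeping the structures of the saddle point and of the minima on both sides as B3LYP-D3(BJ)/def2-SVP gave them, the barrier in electronic energy above the separated molecules in the gas phase is 24.8 kcal/mol at B3LYP-D3(BJ)/def2-SVP, 33.4 kcal/mol at M06-2X/def2-TZVP, 29.6 kcal/mol at ωB97X-D/6-311+G(d,p) and 30.0 kcal/mol at ωB97M-V/def2-TZVP. Against the geometry's own level, in electronic energy in the gas phase, the change from B3LYP-D3(BJ)/def2-SVP to M06-2X/def2-TZVP//B3LYP-D3(BJ)/def2-SVP raises the barrier, counted from the separated molecules, by 8.6 kcal/mol. Likewise, in electronic energy in the gas phase, the change from B3LYP-D3(BJ)/def2-SVP to ωB97X-D/6-311+G(d,p)//B3LYP-D3(BJ)/def2-SVP raises the barrier, counted from the separated molecules, by 4.8 kcal/mol.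

Number to carry around for later use, with everything folded in: the calculation ends at a barrier of 40.1 kcal/mol in free energy (low modes after Grimme, 1 M) above the separated molecules at ωB97M-V/def2-TZVP//B3LYP-D3(BJ)/def2-SVP in the gas phase.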